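The ring of reacting atoms at the saddle point has five members, and you can pick them out by their labels in the reaction as drawn: `C=CC[N+:8](=[CH2:3])[O-:4].CC(=O)O[CH:5]=[CH2:7]>>C=CC[N:8]1[CH2:3][CH2:7][C@@H:5](OC(C)=O)[O:4]1`. The step drawn here, read from left to right, is a 1,3-dipolar cycloaddition of a nitrone to an alkene.

Which five atoms are they? C3, N8 and O4 come from the nitrone, C5 and C7 from the alkene. Trace them round in your mind: C3 to N8, N8 to O4, O4 to C5, C5 to C7, and C7 back to C3.

Take the nitrone, `C=CC[N+:8](=[CH2:3])[O-:4]`. N8 carries a formal positive charge and O4 a formal negative charge. N8 is double-bonded to C3, a methylene end, and single-bonded to O4. The remaining substituent on N8 is an allyl group. That group has a carbon-carbon double bond of its own, which stands outside the ring of reacting atoms and comes through the step as drawn on both sides.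

Now the alkene, `[CH2:7]=[CH:5]OC(C)=O`, which is vinyl acetate. C7 is its methylene end and carries hydrogens alone. C5 carries one hydrogen and the acetoxy group, bonded through its oxygen. Of the five atoms, then, what bears a group beyond hydrogen? N8 bears the allyl group and C5 the acetoxy group. C3 and C7 bear hydrogens alone, and O4 bears nothing further.

What pairs with what? The two methylene ends meet, and C3-C7 forms as a new carbon-carbon bond. The nitrone oxygen meets the carbon with the acetoxy group, and O4-C5 forms as a new carbon-oxygen bond. Those are the two bonds that form. C3-N8 drops to a single bond, and C7-C5 drops to a single bond. N8-O4 is drawn as a single bond on both sides.

What comes out? The product is `C=CC[N:8]1[CH2:3][CH2:7][C@@H:5](OC(C)=O)[O:4]1`, a neutral molecule with a five-membered ring that runs N8, C3, C7, C5, O4 and back to N8. The allyl group stays on N8, the acetoxy group stays on C5, and C5 is a stereocentre as drawn. The saddle point of this step is the exo one.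

A bond's progress is the share made of its change in Wiberg bond order from end to end of the path; the energies, electronic, in the gas phase, at B3LYP-D3(BJ)/def2-SVP, count from the complex of the two partners. The step has a barrier of 12.9 kcal/mol and a reaction energy of -27.4 kcal/mol. The saddle point has C3-C7 at 2.16 Å (bond order 0.40) and O4-C5 at 2.14 Å (bond order 0.31). 36%: so far, on the mean, the two forming bonds have come at the saddle point; over 415 steps of the class, computed alike, the median is 39%, and the middle eight tenths run from 30% to 42%: this step lies inside that span. These steps split at their median reaction energy, -20.9 kcal/mol: the more downhill half has its saddle points at a median of 37%, the other half at 41%: in this class the bonds have come less far at the saddle points of the more downhill steps; this step is of the more downhill half. Its class beside two others computed alike, in the order of their median reaction energies; each gives that median and the median of how far the bonds have come at the saddle points: 145 steps of the kind a 1,3-dipolar cycloaddition of an azide to an alkyne: -66.6 kcal/mol, 22%; this step's own class, 415 steps: -20.9 kcal/mol, 39%; 632 steps of the kind an electrocyclic ring opening of a cyclobutenone to a vinylketene: -1.5 kcal/mol, 59%. On a next step of this step's class allow for 9 points to either side of the class's median: eight of ten or more of its steps lie within that; less far the more downhill that next step is.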